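As drawn in `C/[N:5]=[N+:1](\C)[N-:6]c1ccc(Br)cc1.C[C:4]#[CH:2]>>C[N:5]1[N:1](C)[N:6](c2ccc(Br)cc2)[CH:2]=[C:4]1C`, the nitrogen chain N5, N1, N6 of the first molecule carries a methyl group on N5, a second methyl group on N1 and a bromophenyl group on N6, with the bromine on the ring carbon opposite the one bonded to N6. The second molecule is propyne: C4 bears a methyl group, C2 bears a hydrogen, and the two carbons are joined by a triple bond. In the first molecule, N5 and N1 are joined by a double bond, N1 carries a formal positive charge and N6 a formal negative charge. The two ends of the chain, N5 and N6, meet the two carbons of propyne. The methyl-bearing end N5 meets the methyl-bearing carbon C4, where the bond N5-C4 forms, and N6, with its bromophenyl group, meets the hydrogen-bearing carbon C2, where the bond N6-C2 forms. In the same step, N5-N1 drops to a single bond and the triple bond C4-C2 drops to a double bond. The product is an uncharged ring of five atoms, three nitrogens and two carbons. 46 reactions that we have computed ourselves make up a card (a summary in numbers, counted over reactions of one class) of this reaction's class: each is, as drawn, a 1,3-dipolar cycloaddition of an azimine to an alkyne; without exception they pair an azimine that bears methyl groups on its middle nitrogen and one end nitrogen and a group on the other, with a terminal alkyne; of each the card counts the path that bonds the substituted carbon of the alkyne to the methyl-bearing end nitrogen of the dipole; each holds 15 to 19 non-hydrogen atoms in all. Energies are electronic energies at ωB97M-V/def2-TZVP//B3LYP-D3(BJ)/def2-SVP in the gas phase; a barrier counts from the separated molecules. The barriers on the card centre on a median of 13.3 kcal/mol and, for eight of ten, stay between 10.8 kcal/mol and 17.9 kcal/mol. The card's test on itself: each member is left out in turn and given the median of the others; the mean absolute error is 2.4 kcal/mol, and 48% of the estimates lie within two kcal/mol. The other members' median gives this reaction 13.3 kcal/mol. This reaction's own calculation finds a barrier of 18.0 kcal/mol. Among the card's barriers this one lies at the upper edge of the span that holds eight of ten, within 0.1 kcal/mol of that end. At 4.7 kcal/mol too low, the estimate's miss is larger than the card's mean error of 2.4 kcal/mol. At the saddle point, in eight of ten of the card's reactions N5-C4 measures between 2.08 Å and 2.27 Å; the card's estimate is 2.14 Å, the calculated length 2.12 Å; in eight of ten of the card's reactions N6-C2 measures between 2.05 Å and 2.25 Å; the card's estimate is 2.16 Å, the calculated length 2.16 Å. To within 0.03 Å the estimate makes the two forming bonds equally long, whereas the calculation has N6-C2 as the longer.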